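`C[C:5](N)([NH2:8])[CH:9](O)[CH:7](O)[CH2:4]O`

At the saddle point the reacting atoms form a ring of six atoms: H8, N8, C5, C9, C7 and C4. The ring can be read off the labelled reactant `C[C:5](N)([NH2:8])[CH:9](O)[CH:7](O)[CH2:4]O`. C5 carries a methyl group and two amino groups, and N8 is the nitrogen of one of them, with H8 attached. C5 is joined to C9, C9 to C7 and C7 to C4, and each of these three chain carbons bears a hydroxyl group.

Going round the ring, the changes alternate. N8-H8 breaks and C4-H8 forms, so the hydrogen passes from the nitrogen to the terminal carbon. C7-C4 breaks, which frees C4 with its hydroxyl group and the new hydrogen as `CO`. C5-C9 breaks, which separates the other two fragments. C5-N8 rises to a double bond and gives `[H]/N=C(\C)N`. C9-C7 rises to a double bond and gives `O/C=C\O`. One molecule thus yields three products, with three bonds broken and one bond formed in the same step.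

The structures alone carry no energy. How high is the saddle point of this fragmentation, and how does the answer depend on the level at which the energy is evaluated? The saddle point and the minima on both sides of it were optimised at B3LYP-D3(BJ)/def2-SVP in the gas phase, and every other level enters as a single point on those structures. The convention comes next: unless something else is named, an energy here is an electronic energy at B3LYP-D3(BJ)/def2-SVP in the gas phase, and a barrier is counted from the minimum at the reactant end of the path.

The shifts are taken in order of the level names, starting with the one nearest in name to that of the geometries. Set against B3LYP-D3(BJ)/def2-SVP, B3LYP/def2-SVP//B3LYP-D3(BJ)/def2-SVP moves the barrier, counted from the minimum at the reactant end of the path, by 0.2 kcal/mol, which counts as about the same, both in electronic energy in the gas phase. Next comes a level with another functional and another basis set: set against B3LYP-D3(BJ)/def2-SVP, M06-2X/def2-TZVP//B3LYP-D3(BJ)/def2-SVP raises the barrier, counted from the minimum at the reactant end of the path, by 10.6 kcal/mol, both in electronic energy in the gas phase. For the last level of the series, set against B3LYP-D3(BJ)/def2-SVP, ωB97M-V/def2-TZVP//B3LYP-D3(BJ)/def2-SVP raises the barrier, counted from the minimum at the reactant end of the path, by 11.9 kcal/mol, both in electronic energy in the gas phase.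

With the shifts in hand, the barriers themselves can be set out in the same order of levels: keeping the structures of the saddle point and of the minima on both sides as B3LYP-D3(BJ)/def2-SVP gave them, the barrier in electronic energy above the minimum at the reactant end of the path in the gas phase is 87.8 kcal/mol at B3LYP-D3(BJ)/def2-SVP, 88.1 kcal/mol at B3LYP/def2-SVP, 98.5 kcal/mol at M06-2X/def2-TZVP and 99.7 kcal/mol at ωB97M-V/def2-TZVP.

What remains is the energy balance of the step between its two end minima. The calculation finds a reaction energy in electronic energy between the minima at the two ends of the path at B3LYP-D3(BJ)/def2-SVP in the gas phase that comes to 19.6 kcal/mol. The single point at the second level yields a reaction energy in electronic energy between the minima at the two ends of the path at B3LYP/def2-SVP//B3LYP-D3(BJ)/def2-SVP in the gas phase that comes to 15.0 kcal/mol. The third level comes with a reaction energy in electronic energy between the minima at the two ends of the path at M06-2X/def2-TZVP//B3LYP-D3(BJ)/def2-SVP in the gas phase that comes to 24.0 kcal/mol. The series closes with a reaction energy in electronic energy between the minima at the two ends of the path at ωB97M-V/def2-TZVP//B3LYP-D3(BJ)/def2-SVP in the gas phase that comes to 23.8 kcal/mol.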